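`CO[C:7]1=[C:1](OC)[C@@H:4](Oc2ccccc2)[C:8]1=O`

What happens to the ring opening of a four-membered ring ketone to a ketene when the phenoxy group on C4 is exchanged for a 3-furyl group?

Both reactions start from the same four-membered ring, with a methoxy group on each carbon of its carbon-carbon double bond and a ketone carbonyl as a ring member. The phenoxy member is drawn as `CO[C:7]1=[C:1](OC)[C@@H:4](Oc2ccccc2)[C:8]1=O>>CO[C:7](/[C:1](OC)=[CH:4]/Oc1ccccc1)=[C:8]=O`. The 3-furyl member is drawn as `CO[C:7]1=[C:1](OC)[C@@H:4](c2ccoc2)[C:8]1=O>>CO[C:7](/[C:1](OC)=[CH:4]/c1ccoc1)=[C:8]=O`. In each reaction C8-C4 breaks, and in the same step C8-C7 rises to a double bond, C1-C4 rises to a double bond and C7-C1 drops to a single bond.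

The one change stands directly on a reacting atom: C4 loses its bond to C8 and keeps the varied group. The phenoxy group is joined to C4 through oxygen, the 3-furyl group through a ring carbon. Three questions are open. What does the exchange do to the barrier? How far has the breaking bond come at each transition state? What energy separates the ring from the ketene in each member?

The setting, unless another is named: electronic energy, ωB97M-V/def2-TZVP//B3LYP-D3(BJ)/def2-SVP, the gas phase; a barrier is measured from the minimum at the reactant end of the path. For the barrier of this ring opening, from the phenoxy member to the 3-furyl member the barrier in electronic energy above the minimum at the reactant end of the path at ωB97M-V/def2-TZVP//B3LYP-D3(BJ)/def2-SVP in the gas phase goes down by 1.7 kcal/mol, from 29.3 kcal/mol to 27.6 kcal/mol.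

Now the two transition states, and the bond to ask about is the one that ends at the carbon carrying the varied group, C8-C4. The bond orders are of Wiberg's kind, in the IAO basis, at B3LYP-D3(BJ)/def2-SVP. Set side by side, the share of its change in bond order that C8-C4 has made at the transition state of the phenoxy member, 69%, and that at the transition state of the 3-furyl member, 65%, are about the same. As for the place on the path, the transition state is late in both members.

The open products also share one form: a ketene at C8, joined through C7 to the C1-C4 double bond, with the varied group on C4. For the two ends of the path, the reaction energy in electronic energy between the minima at the two ends of the path at ωB97M-V/def2-TZVP//B3LYP-D3(BJ)/def2-SVP in the gas phase for the phenoxy member, 21.1 kcal/mol, is higher than that for the 3-furyl member, 16.7 kcal/mol.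

The geometry's own method gives a second pair of barriers. The phenoxy member has a 24.2 kcal/mol barrier in electronic energy above the minimum at the reactant end of the path at B3LYP-D3(BJ)/def2-SVP in the gas phase for the phenoxy member. The 3-furyl member has a 21.9 kcal/mol barrier in electronic energy above the minimum at the reactant end of the path at B3LYP-D3(BJ)/def2-SVP in the gas phase for the 3-furyl member.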